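The forecaster could see the structures, the bonds that change, the level and the medium. It could see no energy, no length and no bond order from the calculation. The drawing in front of it was this: `COC[C:10](=[C:5]=[O:7])[C:2](C)=[O:3].[CH2:1]=[O:9]>>COC[C:10]1=[C:2](C)[O:3][CH2:1][O:9][C:5]1=[O:7]`.

The step drawn here, read from left to right, is a [4+2] cycloaddition of an alpha-oxoketene with a carbonyl compound to a 1,3-dioxin-4-one.

Partner A is `COC[C:10](=[C:5]=[O:7])[C:2](C)=[O:3]`, which bears C2, O3, C5, O7 and C10, and partner B is `[CH2:1]=[O:9]`, which bears C1 and O9.

What can be read off the drawing? In partner A, O3 is double-bonded to C2, and C2 also bears a methyl group. C2 is joined to C10, which bears a methoxymethyl group and is double-bonded to the ketene carbon C5. C5 in turn is double-bonded to O7. In partner B, C1 is a methylene carbon double-bonded to O9. Two bonds form, O3-C1 and C5-O9. C2-C10 rises to a double bond, while O3-C2, C10-C5 and C1-O9 each drops to a single bond. The product, `COC[C:10]1=[C:2](C)[O:3][CH2:1][O:9][C:5]1=[O:7]`, holds a six-membered ring. In that ring C1 stands between O3 and O9, and C5 carries O7 as a carbonyl oxygen.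

What would one expect from these structures alone? The forecaster pictured partner A as a four-atom unit running from O3 through C2 and C10 to C5. The forecaster reasoned that C5 would be the most electrophilic site, so a lone pair of O9 should attack it with ease. It expected C5-O9 to be the shorter of the two new bonds at the transition state, already on its way to a single bond. The forecaster thought O3 only weakly nucleophilic, and it expected O3-C1 to stay long and loosely connected at that point.

The forecaster reasoned that the acyl group should activate the ketene and that partner B should react readily. It guessed a figure for the barrier on that reasoning. The forecaster argued that the step should release plenty of energy and that its transition state should not be late. It concluded that the transition state would be central overall.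

How high is the climb? What follows is electronic energy at ωB97M-V/def2-TZVP on geometries from B3LYP-D3(BJ)/def2-SVP in the gas phase wherever nothing else is named, with each barrier counted from the separated molecules. For this step the calculation arrives at a barrier in electronic energy above the separated molecules at ωB97M-V/def2-TZVP//B3LYP-D3(BJ)/def2-SVP in the gas phase that comes to 4.3 kcal/mol. The blind forecast of 10.0 kcal/mol for the barrier in electronic energy above the separated molecules at ωB97M-V/def2-TZVP//B3LYP-D3(BJ)/def2-SVP in the gas phase was 5.7 kcal/mol too high.

And what does the whole step release? Here the computed value is a reaction energy in electronic energy between the separate, relaxed molecules of the two sides at ωB97M-V/def2-TZVP//B3LYP-D3(BJ)/def2-SVP in the gas phase that comes to -36.2 kcal/mol.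

What does it cost to bring the two molecules to the saddle point? The electronic distortion energy of partner B at B3LYP-D3(BJ)/def2-SVP in the gas phase, 1.4 kcal/mol, is smaller than that of partner A, 11.0 kcal/mol. The same geometry also holds an electronic interaction energy of -12.6 kcal/mol between the two distorted partners at the transition state at B3LYP-D3(BJ)/def2-SVP in the gas phase.

What of the frontier orbitals of the separate molecules? Partner A has the HOMO of partner A at -6.9 eV at B3LYP-D3(BJ)/def2-SVP and the LUMO of partner A at -1.6 eV at B3LYP-D3(BJ)/def2-SVP. Partner B has the HOMO of partner B at -7.4 eV at B3LYP-D3(BJ)/def2-SVP and the LUMO of partner B at -1.3 eV at B3LYP-D3(BJ)/def2-SVP. The gap from the HOMO of partner A to the LUMO of partner B at B3LYP-D3(BJ)/def2-SVP, 5.7 eV, and the gap from the HOMO of partner B to the LUMO of partner A at B3LYP-D3(BJ)/def2-SVP, 5.8 eV, are about the same.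

Where do the two new bonds stand at the saddle point? The optimised structure has O3-C1 at 2.15 Å at the transition state. The forecast of 2.30 Å for O3-C1 was 0.15 Å too long, which counts as a hit. The second new bond appears in the same structure with C5-O9 at 2.15 Å. The forecast of 1.85 Å for C5-O9 was 0.30 Å too short. In the finished ring the calculation has O3-C1 at 1.41 Å at the product end of the path and C5-O9 at 1.38 Å.

How far have the bonds come by then? The charges are IAO charges and the bond orders are of Wiberg's kind, in the IAO basis, at B3LYP-D3(BJ)/def2-SVP. The two new bonds show a bond order of 0.19 for O3-C1 at the transition state and a bond order of 0.17 for C5-O9. The frame of partner A has a bond order of 1.14 for C2-C10, a bond order of 1.66 for O3-C2 and a bond order of 1.46 for C10-C5. Next come a bond order of 1.75 for C1-O9 and a bond order of 2.06 for C5-O7.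

What does the transition state look like, then? The path runs in one stage. O3-C1 has made 18% of its change in bond order at the transition state, and C5-O9 has made 17% of its change in bond order. At the transition state, O3-C1 and C5-O9 are about equally far along, with a synchronicity of 0.97 at the transition state. On average the two forming bonds stand at 17% of their change in bond order at the transition state. The blind forecast that the transition state would be central does not hold: the saddle point is early.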